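`COC(=O)[C:4]1=[C:2]([N+](=O)[O-])[C@@H:8]2CC[C@H:9]1[C:6]2=[O:7]`

The bonds that break are C8-C6 and C9-C6, both to the carbonyl carbon, in the reaction as drawn: `COC(=O)[C:4]1=[C:2]([N+](=O)[O-])[C@@H:8]2CC[C@H:9]1[C:6]2=[O:7]>>COC(=O)[C:4]1=[CH:9]CC[CH:8]=[C:2]1[N+](=O)[O-].[C-:6]#[O+:7]`. As drawn, from left to right, this step is a cheletropic loss of carbon monoxide from a cyclic ketone to a diene. The reactant `COC(=O)[C:4]1=[C:2]([N+](=O)[O-])[C@@H:8]2CC[C@H:9]1[C:6]2=[O:7]` is a bicyclic ketone. Its six-membered carbocycle runs from C4 to C2, on to C8, through two methylene carbons to C9 and back to C4, with a double bond between C2 and C4. The carbonyl carbon C6, double-bonded to O7, spans this ring as a one-atom bridge between C8 and C9. These two bridgehead carbons each carry one hydrogen and are drawn with a defined configuration. C4 bears a methyl ester group, attached through the ester carbonyl carbon, and C2 bears a nitro group, drawn with a formal positive charge on nitrogen and a formal negative charge on one oxygen. No pair of atoms that is unbonded on the left is bonded on the right; the new bonding lies between atoms that are already joined. C8-C2 rises to a double bond, C4-C9 rises to a double bond, and C2-C4 drops to a single bond. The larger product `COC(=O)[C:4]1=[CH:9]CC[CH:8]=[C:2]1[N+](=O)[O-]` is a six-membered ring with two conjugated double bonds. C2 and C4 are the inner carbons of this diene, and C8 and C9 are its outer ends, now drawn with no configuration. The other product `[C-:6]#[O+:7]` is carbon monoxide, with C6 triple-bonded to O7, a formal negative charge on C6 and a formal positive charge on O7. One set of geometries, optimised at B3LYP-D3(BJ)/def2-SVP, serves both levels; the comparison is of electronic energies in the gas phase; each reaction energy is taken between the separate, relaxed molecules of the two sides. For this step the calculation gives a reaction energy of 5.9 kcal/mol at B3LYP-D3(BJ)/def2-SVP and of 0.8 kcal/mol at B3LYP-D3(BJ)/def2-TZVP; the shift is -5.1 kcal/mol. Within the class, over 454 counted steps, the median shift is -6.3 kcal/mol and eight of ten fall between -6.9 kcal/mol and -5.6 kcal/mol; this step, one of those counted, lies over that span. For a further step in this class, the estimate of the reaction energy at B3LYP-D3(BJ)/def2-TZVP is the value at B3LYP-D3(BJ)/def2-SVP less 6.3 kcal/mol; the margin is 0.7 kcal/mol (how far the span above reaches from its median); it is the shift's spread that the margin measures: how near either level comes to the true value is another matter. For this step the rule yields 5.9 kcal/mol less 6.3 kcal/mol, that is -0.4 kcal/mol, against 0.8 kcal/mol at B3LYP-D3(BJ)/def2-TZVP; 1.2 kcal/mol apart, outside the margin.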